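`C[Si](C)(C)O[C:7]1=[CH:4][C:2](=O)[C@H:8]1C`

How far must C2-C8 stretch before the ring in `C[Si](C)(C)O[C:7]1=[CH:4][C:2](=O)[C@H:8]1C>>C[Si](C)(C)O/[C:7](=[CH:8]\C)[CH:4]=[C:2]=O` opens? As drawn, from left to right, this step is an electrocyclic ring opening of a cyclobutenone to a vinylketene. The reactant contains a four-membered carbon ring. Its atoms, read around the ring, are C2, C4, C7 and C8. C2 is the carbonyl carbon and keeps its oxygen throughout. C4 bears a hydrogen and is joined to C7 by the double bond of the ring. C7 carries the trimethylsilyloxy group, and C8 carries a methyl group and a hydrogen. One bond breaks in the drawing, C2-C8, and no new bond forms between any two atoms. The remaining changes lie within the carbon chain that is left. C7-C8 rises to a double bond, C2-C4 rises to a double bond, and C4-C7 drops to a single bond. Two questions are open at the saddle point. What is the state of the breaking bond there? And what has happened by then to the three bonds that the drawing shows changing their order?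

By bond order is meant the Wiberg bond order in the IAO basis, by charge the IAO charge, at B3LYP-D3(BJ)/def2-SVP. The optimised structures show a C2-C8 distance of 1.57 Å at the reactant end of the path and a C2-C8 distance of 2.12 Å at the transition state. The breaking bond has a bond order of 0.41 for C2-C8, and C2-C8 stands at 57% of its change in bond order. The other three ring bonds stand at a bond order of 1.38 for C2-C4, a bond order of 1.28 for C7-C8 and a bond order of 1.27 for C4-C7. This is a central transition state. Along the path the bonds change in one stage.

Does electron density shift between the two ends of the breaking bond as they part? The reactant has C2 with a charge of 0.37 e at the reactant end of the path and C8 with a charge of -0.16 e. The saddle point has C2 with a charge of 0.39 e at the transition state and C8 with a charge of -0.24 e.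

What remains is the energy of the path: how high is the climb, and where does the open chain end up relative to the ring? For these energies, the level is ωB97M-V/def2-TZVP//B3LYP-D3(BJ)/def2-SVP in the gas phase and the energies are given in electronic energy with zero-point energy, unless something else is named; a barrier is counted from the minimum at the reactant end of the path. The climb to the saddle point comes out as a 25.2 kcal/mol barrier at ωB97M-V/def2-TZVP//B3LYP-D3(BJ)/def2-SVP in the gas phase, in electronic energy with zero-point energy, above the minimum at the reactant end of the path. The step as a whole ends with a 3.8 kcal/mol reaction energy at ωB97M-V/def2-TZVP//B3LYP-D3(BJ)/def2-SVP in the gas phase, in electronic energy with zero-point energy, between the minima at the two ends of the path.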